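Let us start at the board with the drawing itself: `CCC(=O)[C:2]1=[CH:1][C:9](=O)[C:3](=[O:4])[O:6]1>>CCC(=O)[C:2]([CH:1]=[C:9]=O)=[O:6].[C-:3]#[O+:4]`. C2 carries the propionyl group, is tied to the ring oxygen O6, and has a double bond to C1, the one ring carbon with a hydrogen. C9 carries a ketone oxygen. Its neighbour C3 carries O4 and closes the five-membered ring through O6. So C3 is bound to both atoms it must part from. O6-C3 and C3-C9 break, C1-C2 drops to a single bond, O6-C2 and C9-C1 each rise to a double bond, and C3-O4 rises to a triple bond. As drawn, from left to right, this step is a loss of carbon monoxide from a furan-2,3-dione to an alpha-oxoketene.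

What would someone with only these structures expect? The forecaster reasoned that the delocalisation of the ring and two strong single bonds would be largely disrupted at the transition state. It reasoned that the ketene and the free carbon monoxide would repay that cost only afterwards. The forecaster thought that conjugation of the propionyl group with the new carbonyl at C2 would ease the barrier somewhat. The forecaster expected the overall balance to be uphill in electronic energy, and it reasoned that the conjugated ketene would keep that moderate.

Now we need numbers. Unless something else is named, an energy here is an electronic energy at ωB97M-V/def2-TZVP on geometries from B3LYP-D3(BJ)/def2-SVP in the gas phase, and a barrier is counted from the reactant at its lowest located minimum. For this ring opening the calculation gives a 25.1 kcal/mol barrier in electronic energy above the reactant at its lowest located minimum at ωB97M-V/def2-TZVP//B3LYP-D3(BJ)/def2-SVP in the gas phase. The blind forecast of 31.0 kcal/mol for the barrier in electronic energy above the reactant at its lowest located minimum at ωB97M-V/def2-TZVP//B3LYP-D3(BJ)/def2-SVP in the gas phase came out 5.9 kcal/mol too high.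

Let us walk along the kinds of energy on that same saddle point. With zero-point energy we write down a 22.5 kcal/mol barrier in electronic energy with zero-point energy above the reactant at its lowest located minimum at ωB97M-V/def2-TZVP//B3LYP-D3(BJ)/def2-SVP in the gas phase. The next entry on our board is a 23.1 kcal/mol barrier in enthalpy above the reactant at its lowest located minimum at ωB97M-V/def2-TZVP//B3LYP-D3(BJ)/def2-SVP in the gas phase. The free energy of activation is the free-energy gap between the saddle point and the reactant, the quantity that enters the rate. The harmonic treatment brings us a 21.4 kcal/mol barrier in free energy (harmonic, 1 atm) above the reactant at its lowest located minimum at ωB97M-V/def2-TZVP//B3LYP-D3(BJ)/def2-SVP in the gas phase. Treating the low modes differently, we have a 21.7 kcal/mol barrier in free energy (low modes after Grimme, 1 atm) above the reactant at its lowest located minimum at ωB97M-V/def2-TZVP//B3LYP-D3(BJ)/def2-SVP in the gas phase. Changing the standard state, we write a 21.4 kcal/mol barrier in free energy (harmonic, 1 M) above the reactant at its lowest located minimum at ωB97M-V/def2-TZVP//B3LYP-D3(BJ)/def2-SVP in the gas phase and a 21.7 kcal/mol barrier in free energy (low modes after Grimme, 1 M) above the reactant at its lowest located minimum at ωB97M-V/def2-TZVP//B3LYP-D3(BJ)/def2-SVP in the gas phase.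

Next we turn to the method. Keeping the structures of the saddle point and of the minima on both sides as B3LYP-D3(BJ)/def2-SVP gave them, the barrier in electronic energy above the reactant at its lowest located minimum in the gas phase is 24.4 kcal/mol at B3LYP-D3(BJ)/def2-SVP, 23.3 kcal/mol at B3LYP-D3(BJ)/6-31G(d), 27.4 kcal/mol at M06-2X/6-31G(d), 27.9 kcal/mol at PBE0-D3(BJ)/def2-TZVP and 25.1 kcal/mol at ωB97M-V/def2-TZVP. Taking the three shifts in turn, set against B3LYP-D3(BJ)/def2-SVP, B3LYP-D3(BJ)/6-31G(d)//B3LYP-D3(BJ)/def2-SVP lowers the barrier, counted from the reactant at its lowest located minimum, by 1.1 kcal/mol, both in electronic energy in the gas phase. Then, set against B3LYP-D3(BJ)/def2-SVP, M06-2X/6-31G(d)//B3LYP-D3(BJ)/def2-SVP raises the barrier, counted from the reactant at its lowest located minimum, by 3.0 kcal/mol, both in electronic energy in the gas phase. For the third, set against B3LYP-D3(BJ)/def2-SVP, PBE0-D3(BJ)/def2-TZVP//B3LYP-D3(BJ)/def2-SVP raises the barrier, counted from the reactant at its lowest located minimum, by 3.5 kcal/mol, both in electronic energy in the gas phase.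

Where does the step lead? We write a reaction energy of 8.0 kcal/mol in electronic energy between the minima at the two ends of the path at ωB97M-V/def2-TZVP//B3LYP-D3(BJ)/def2-SVP in the gas phase. We also note a reaction energy of 13.5 kcal/mol in electronic energy between the minima at the two ends of the path at B3LYP-D3(BJ)/def2-SVP in the gas phase. Then comes a reaction energy of 7.5 kcal/mol in electronic energy between the separate, relaxed molecules of the two sides at ωB97M-V/def2-TZVP//B3LYP-D3(BJ)/def2-SVP in the gas phase. The blind forecast of 14.0 kcal/mol for the reaction energy in electronic energy between the separate, relaxed molecules of the two sides at ωB97M-V/def2-TZVP//B3LYP-D3(BJ)/def2-SVP in the gas phase came out 6.5 kcal/mol too high.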